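In `C[C:3](=[CH2:7])[C:5](Cl)=[CH2:9].c1coc([CH:2]=[O:6])n1>>C[C:3]1=[C:5](Cl)[CH2:9][O:6][C@H:2](c2ncco2)[CH2:7]1` two bonds have to be made: C7-C2 and C9-O6. In the drawing, C2-O6 drops to a single bond, C7-C3 drops to a single bond, C5-C9 drops to a single bond and C3-C5 rises to a double bond. The aldehyde `[O:6]=[CH:2]c1ncco1` brings C2 and O6, with C2 attached to a five-membered ring that holds one nitrogen and one oxygen. The diene `[CH2:7]=[C:3](C)[C:5](=[CH2:9])Cl` brings its two methylene ends, C7 and C9, and carries a methyl group on C3.

The one change is the halogen on C5: chlorine in that diene, fluorine in `[CH2:7]=[C:3](C)[C:5](=[CH2:9])F`. The aldehyde stays as it is. C5 is an end of neither new bond. It sits next to C9, one atom of the new C9-O6 bond.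

Anyone swapping one halogen for the other has a short list of questions. What happens to the barrier? Does the swap reach C9-O6 alone, or C7-C2 at the other end of the diene as well? Where does each reaction end up in energy?

Start with the barrier. Here the level is ωB97M-V/def2-TZVP//B3LYP-D3(BJ)/def2-SVP in the gas phase, energies are told in electronic energy and a barrier is measured from the separated molecules, save where something else is named. In the calculation, from the fluoro member to the chloro member the barrier in electronic energy above the separated molecules at ωB97M-V/def2-TZVP//B3LYP-D3(BJ)/def2-SVP in the gas phase goes down by 2.4 kcal/mol, from 25.8 kcal/mol to 23.4 kcal/mol.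

Now the two transition states. In the chloro member the reacting atoms form a ring of six atoms, exo, and in the fluoro member the reacting atoms form a ring of six atoms, exo. For reading the bonds and atoms there, bond orders are Wiberg bond orders in the IAO basis and charges are IAO charges, at B3LYP-D3(BJ)/def2-SVP. Take C9-O6 beside the halogen, then C7-C2: how far has each bond come in the two members, and what charges sit on the atoms involved? The two members are about the same in the share of its change in bond order that C7-C2 has made, the share of its change in bond order that C9-O6 has made, the charge on C7, the charge on C2 and the charge on O6, all at the transition state. As for the position along the path, the transition state is central in both members.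

Next comes the methylene end beside the halogen, the carbon that takes up O6: the charge on C9 at the transition state of the fluoro member, -0.16 e, is more negative than that at the transition state of the chloro member, -0.13 e.

The step ends in `C[C:3]1=[C:5](Cl)[CH2:9][O:6][C@H:2](c2ncco2)[CH2:7]1` for chlorine and `C[C:3]1=[C:5](F)[CH2:9][O:6][C@H:2](c2ncco2)[CH2:7]1` for fluorine, each a six-membered ring of C2, O6, C9, C5, C3 and C7 with the halogen on the new double bond. On where the two end up, the reaction energy in electronic energy between the separate, relaxed molecules of the two sides at ωB97M-V/def2-TZVP//B3LYP-D3(BJ)/def2-SVP in the gas phase for the chloro member, -30.5 kcal/mol, is lower than that for the fluoro member, -27.6 kcal/mol.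

The two barriers can be read once more, this time from the geometry calculation itself: the barrier in electronic energy above the separated molecules at B3LYP-D3(BJ)/def2-SVP in the gas phase for the chloro member, 18.2 kcal/mol, is lower than that for the fluoro member, 20.5 kcal/mol.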